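`FC(F)[C@@H:3]([CH2:4][CH:6]=[CH2:1])[CH:7]=[CH2:9]`

A difluoromethyl group sits on C3, one of the reacting atoms, in the step `FC(F)[C@@H:3]([CH2:4][CH:6]=[CH2:1])[CH:7]=[CH2:9]>>FC(F)/[CH:3]=[CH:7]\[CH2:9][CH2:1][CH:6]=[CH2:4]`. The step drawn here, read from left to right, is a Cope rearrangement. The reactant is an open-chain diene with one stereocentre, C3, which carries four different groups: a hydrogen, the difluoromethyl group, a vinyl group made up of C7 and C9, and an allyl group made up of C4, C6 and C1. The two fluorines stand on the carbon attached to C3, outside the set of reacting atoms. C1 and C9 are terminal methylene ends, C6 and C7 each bear one hydrogen, and C4 is a methylene group between C3 and C6. The six reacting carbons run as an unbranched chain from C1 through C6, C4, C3 and C7 to C9, and the difluoromethyl group is the single substituent on that chain. The new bond is C1-C9, which joins the two methylene ends. C4-C3 breaks. C6-C4 rises to a double bond and C3-C7 rises to a double bond, while C1-C6 drops to a single bond and C7-C9 drops to a single bond. The product is again an open-chain diene: C4 is now a terminal methylene end, and C3 is an alkene carbon bearing a hydrogen and the difluoromethyl group, drawn with that group and C9 cis across C3-C7. At the saddle point the reacting atoms form a ring of six atoms, a chair. The geometries come from B3LYP-D3(BJ)/def2-SVP; the barriers, electronic energies in the gas phase, count from the reactant at its lowest located minimum. This step's barrier is 32.9 kcal/mol at B3LYP-D3(BJ)/def2-SVP and 38.8 kcal/mol at ωB97M-V/def2-TZVP: it moves by +5.9 kcal/mol. Among the 506 steps of its class computed alike the median move is +7.2 kcal/mol; between +5.5 kcal/mol and +9.3 kcal/mol lie eight of ten: this step lies inside that span. What to allow for on a next step of this class computed alike: 2.1 kcal/mol around the barrier at B3LYP-D3(BJ)/def2-SVP with the class's median added, as in eight of ten or more of these steps. On this step itself 32.9 kcal/mol with the median added gives 40.1 kcal/mol, 1.3 kcal/mol from the 38.8 kcal/mol at ωB97M-V/def2-TZVP: within that allowance.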